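Which groups sit on or next to the reacting atoms in `C[C:8](=O)[C@@:2]1(N)[CH2:3][C@@H:4]1C>>C[C:8](=O)[CH2:3]/[C:2](N)=[CH:4]/C`? C2 carries an amino group and an acetyl group, whose carbonyl carbon is C8. C3 is a methylene carbon with two hydrogens. C4 carries a methyl group and one hydrogen. What is called its class here: steps of two public data sets, computed anew, whose bonds form, break and change in order between the same elements and in the same pattern as this one's.

What kind of molecule is the reactant? `C[C:8](=O)[C@@:2]1(N)[CH2:3][C@@H:4]1C` is a ketone built on a cyclopropane. C2, C3 and C4 form a three-membered ring, and the acetyl group stands on that ring at C2, the same ring carbon that bears the amino group. As drawn, the molecule has two stereocentres, C2 and C4.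

Which bonds change, and between which atoms? One bond forms and two bonds break. C3-C8 forms. C2-C8 breaks, and C4-C3 breaks, which opens the ring. C2-C4 rises to a double bond. At the saddle point the reacting atoms form a ring of four atoms. Reactant and product are isomers, with one molecule on each side of the arrow. No bond to nitrogen, oxygen or hydrogen changes, and C3 and C4 keep the hydrogens they carry in the reactant.

What is new in the product? `C/[CH:4]=[C:2](\N)[CH2:3][C:8](C)=O` is an open-chain ketone and also an enamine. The acetyl group now stands on C3, and C2, with its amino group, is joined to C4 by the new double bond. Across that double bond, as drawn, the methyl group of C4 stands on the same side as the amino group.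

Geometries from B3LYP-D3(BJ)/def2-SVP; on them electronic energies in the gas phase, barriers from the minimum at the reactant end of the path.

This step's barrier is 66.1 kcal/mol at M06-2X/def2-TZVP and 65.4 kcal/mol at ωB97M-V/def2-TZVP: it moves by -0.7 kcal/mol. Of its class 413 steps are computed alike: for them that move has a median of +0.6 kcal/mol, and eight of ten lie between -0.9 kcal/mol and +1.7 kcal/mol: this step lies inside that span. In eight of ten or more of these steps the class's median, added to the barrier at M06-2X/def2-TZVP, gave the barrier at ωB97M-V/def2-TZVP to within 1.5 kcal/mol: on a next step of the class computed alike allow for that much. This step's own sum, 66.7 kcal/mol, misses its barrier at ωB97M-V/def2-TZVP by 1.3 kcal/mol: within the allowance; with nothing added the two barriers lie 0.7 kcal/mol apart; this step is itself among the 413 steps counted.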